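Put yourself in the seat of someone who sees only the drawn reaction, `C=N/[C:4](=[O+]/[NH-:6])[CH2:2][CH3:7]>>C=N[C:4](O[NH:6][CH3:7])=[CH2:2]`. The forecaster thought at once of an alkyl transfer inside one molecule. What do the structures themselves say? The methyl carbon C7 sits on the methylene carbon C2 in the reactant and on the nitrogen N6 in the product. C7-C2 breaks, C7-N6 forms, C4-C2 rises to a double bond, and the double bond between C4 and the oxygen drops to a single bond. Count the ring of reacting atoms at the saddle point: C7, C2, C4, the oxygen and N6, five in all. The reactant carries a positive formal charge on the oxygen and a negative one on N6, and the product carries no formal charge.

How did the forecaster weigh this? It reasoned that the small ring would force a bent approach of the nitrogen to the methyl carbon, and that this should be costly. It thought that alkyl groups should be poor migrating groups beside hydrogen, so the barrier was expected to have some height. Against that, the forecaster argued that the anionic nitrogen would reach strongly for the methyl carbon. The forecaster pictured the cationic oxygen-carbon unit pulling electron density out of the breaking bond. It reasoned that losing the charge separation should release much energy in the gas phase. From that the forecaster inferred an early transition state, in which the breaking bond should be only somewhat stretched and the forming bond should still be long.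

Now to what the calculation gives, geometry first. The saddle point shows lengths of 2.25 Å for C7-N6 and 2.19 Å for C7-C2 at the transition state. How far has each bond changed there? For that you need a convention: the bond orders are of Wiberg's kind, in the IAO basis and the charges are IAO charges, at B3LYP-D3(BJ)/def2-SVP on the data set's geometries. The calculation gives a bond order of 0.48 for C7-N6 at the transition state and a bond order of 0.47 for C7-C2. On the share of each change: C7-N6 has made 47% of its change in bond order, and C7-C2 has made 54% of its change in bond order. For the pair, the two forming and breaking bonds have made 50% of their change in bond order on average. The neighbouring bond in the ring shows a bond order of 1.41 for C4-C2. And where does the charge sit? The calculation finds N6 with a charge of -0.32 e, C7 with a charge of -0.38 e and C2 with a charge of -0.34 e.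

Next you want the energies, and here too a convention comes before any value: the level is B3LYP-D3/TZVP in the gas phase and the energies are given in electronic energy, unless something else is named; a barrier is counted from the reactant as the data set optimised it on its own. The RGD1 data set reports no path followed from this saddle point at a DFT level; it assigned the saddle point to this reaction with a trained classifier; the energies, at B3LYP-D3/TZVP, are the set's own, and the bond orders and charges are ours, at B3LYP-D3(BJ)/def2-SVP on the set's geometries. How high is the climb? The calculation gives a barrier of 56.7 kcal/mol in electronic energy at B3LYP-D3/TZVP in the gas phase (above the reactant as the data set optimised it on its own). Between the two sides it gives a -22.7 kcal/mol reaction energy in electronic energy at B3LYP-D3/TZVP in the gas phase (between the molecules of the two sides, each as the data set optimised it on its own). For the way back it gives a reverse barrier of 79.4 kcal/mol in electronic energy at B3LYP-D3/TZVP in the gas phase (above the product as the data set optimised it on its own).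

That leaves the verdicts, item by item. On the forming bond: the blind forecast of 2.20 Å for C7-N6 at the transition state was 0.05 Å too short, which counts as a hit. On the breaking bond: the forecast of 2.05 Å for C7-C2 was 0.14 Å too short, which counts as a hit. On the look of the saddle point: the blind forecast that the transition state would be early does not hold: this is a central transition state. On the barrier: the blind forecast of 38.0 kcal/mol for the barrier in electronic energy at B3LYP-D3/TZVP in the gas phase (above the reactant as the data set optimised it on its own) was 18.7 kcal/mol too low.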